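The five-membered ring of `COC(=O)[C:6]1=[CH:8][C:9](=O)[C:3](=[O:1])[N:2]1C` holds all the reacting atoms except O1. N2 bears a methyl group and is bonded to C3 and to C6. C6 bears the methyl ester group. C3 and C9 are neighbouring ring carbons, each with a carbonyl oxygen, and the one on C3 is O1. C8 carries a hydrogen and links C6 to C9.

What happens to this ring? N2-C3 breaks and C3-C9 breaks, so C3 leaves with O1 as carbon monoxide, `[C-]#[O+]`. In the same step N2-C6 rises to a double bond, C9-C8 rises to a double bond, C3-O1 rises to a triple bond and C8-C6 drops to a single bond. The remaining atoms form the open chain `C/N=C(/C=C=O)C(=O)OC`.

How high is the saddle point of this step? And how many numbers can be quoted for it, all of them correct?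

Barriers are counted from the reactant at its lowest located minimum; unless something else is named they are given in electronic energy, in the gas phase, at ωB97M-V/def2-TZVP//B3LYP-D3(BJ)/def2-SVP. For this ring opening, the calculation finds a 43.6 kcal/mol barrier in electronic energy above the reactant at its lowest located minimum at ωB97M-V/def2-TZVP//B3LYP-D3(BJ)/def2-SVP in the gas phase. That is the starting number for what comes next, and each further kind of energy below belongs to the same saddle point and the same reactant.

What does zero-point energy do to the number? This kind of energy brings a 40.0 kcal/mol barrier in electronic energy with zero-point energy above the reactant at its lowest located minimum at ωB97M-V/def2-TZVP//B3LYP-D3(BJ)/def2-SVP in the gas phase. Going from electronic energy to electronic energy with zero-point energy at B3LYP-D3(BJ)/def2-SVP in the gas phase lowers the barrier, counted from the reactant at its lowest located minimum, by 3.6 kcal/mol.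

Where does enthalpy place the step? Its entry is a 40.8 kcal/mol barrier in enthalpy above the reactant at its lowest located minimum at ωB97M-V/def2-TZVP//B3LYP-D3(BJ)/def2-SVP in the gas phase. Going from electronic energy to enthalpy at B3LYP-D3(BJ)/def2-SVP in the gas phase lowers the barrier, counted from the reactant at its lowest located minimum, by 2.8 kcal/mol.

What of free energy? The free energy of activation is the free energy of the saddle point minus that of the reactant, each taken at a given temperature and standard state. With all vibrations treated alike, this step has a 38.4 kcal/mol barrier in free energy (harmonic, 1 atm) above the reactant at its lowest located minimum at ωB97M-V/def2-TZVP//B3LYP-D3(BJ)/def2-SVP in the gas phase. Going from electronic energy to free energy (harmonic, 1 atm) at B3LYP-D3(BJ)/def2-SVP in the gas phase lowers the barrier, counted from the reactant at its lowest located minimum, by 5.2 kcal/mol.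

Does the handling of the low modes move this number? Handling them separately yields a 39.0 kcal/mol barrier in free energy (low modes after Grimme, 1 atm) above the reactant at its lowest located minimum at ωB97M-V/def2-TZVP//B3LYP-D3(BJ)/def2-SVP in the gas phase. Going from electronic energy to free energy (low modes after Grimme, 1 atm) at B3LYP-D3(BJ)/def2-SVP in the gas phase lowers the barrier, counted from the reactant at its lowest located minimum, by 4.6 kcal/mol.

One choice remains open: what does the standard state do to these two free energies? With the other standard state, the harmonic treatment comes to a 38.4 kcal/mol barrier in free energy (harmonic, 1 M) above the reactant at its lowest located minimum at ωB97M-V/def2-TZVP//B3LYP-D3(BJ)/def2-SVP in the gas phase. The separate handling of the low modes, under that same standard state, comes to a 39.0 kcal/mol barrier in free energy (low modes after Grimme, 1 M) above the reactant at its lowest located minimum at ωB97M-V/def2-TZVP//B3LYP-D3(BJ)/def2-SVP in the gas phase.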